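Question: how does `[H]/N=C(\C)C(C)C(N)O` pass into `CC(N)C(C)C(N)=O` in a single step, which bonds change along the path and in what sequence, and how high is the barrier?

The labelled reaction is `[H]/[N:1]=[C:3](\C)C(C)[CH:8](N)[OH:6]>>CC([CH:3](C)[NH2:1])[C:8](N)=[O:6]`. In the reactant, C3 is the carbon of an imine: it is doubly bonded to N1, which carries one hydrogen, and it also bears a methyl group. C8 carries four different things: an amino group, the hydroxyl oxygen O6 with its hydrogen H6, the hydrogen H8, and the central carbon. That central carbon bears a methyl group and links C8 to C3, so the two reacting carbons are one atom apart. In the product, C8 is the carbon of an amide and C3 bears a primary amino group. Two hydrogens therefore move. C3-H8 forms and C8-H8 breaks. N1-H6 forms and O6-H6 breaks. The reacting atoms form a ring of six atoms at the transition state.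

What would one expect from the structures alone? The forecaster reasoned that the passage of H6 from oxygen to nitrogen should be the easy part. It reasoned that the arrival of H6 on N1 would make C3 readier to accept H8. The forecaster thought that the transfer of H8 would be the hard part, since this hydrogen would have to cross between two carbons separated by a single atom at a sharply bent angle. The forecaster concluded that the proton would be handed over and only then would H8 move, so that the path should run in two stages over a single saddle. Within the motion of H8, the forecaster pictured the old bond to C8 as already stretched while the new bond to C3 would be only partly made, so the breaking bond was expected to change before the forming one. The forecaster judged that the transition state would be central. It expected the bent geometry of the transfer to make the barrier high.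

Now the path itself. Two conventions are needed for what comes next: the charges are IAO charges and the bond orders are of Wiberg's kind, in the IAO basis, and barriers are counted from the minimum at the reactant end of the path; unless something else is named they are given in electronic energy, in the gas phase, at B3LYP-D3(BJ)/def2-SVP.

The place to look at is the top of the profile, with attention to where each of the two hydrogens stands between its old and its new partner: at 51% of the stretch of the path in which the bonds change the electronic energy at B3LYP-D3(BJ)/def2-SVP in the gas phase is 47.3 kcal/mol above the minimum at the reactant end of the path, with C3-H8 at 1.84 Å (bond order 0.23), N1-H6 at 1.09 Å (0.69), C8-H8 at 1.45 Å (0.52), O6-H6 at 1.54 Å (0.20). On the location of the saddle, the blind forecast that the transition state would be central holds: judged by how far the bond changes have come, the transition state is central.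

Which of the two hydrogens moves ahead of the other? Along the path O6-H6 and N1-H6 change together, and along the path C8-H8 lags behind O6-H6. Along the path C3-H8 lags behind N1-H6. For the form of the path, the blind forecast that the path would run in two stages does not hold: the path has a single stage. The forecast that C8-H8 would change before C3-H8 along the path has the numbers leaning in its favour: the bond orders at the top of the profile put C8-H8 ahead, though its lead is not large enough on every measure for a firm call.

The next thing to inspect is the product end, where H8 is to be found beside C3: at 96% of the stretch of the path in which the bonds change the electronic energy at B3LYP-D3(BJ)/def2-SVP in the gas phase is 8.6 kcal/mol above the minimum at the reactant end of the path, with C3-H8 at 1.18 Å (bond order 0.85), N1-H6 at 1.02 Å (0.83), C8-H8 at 1.99 Å (0.03), O6-H6 at 1.72 Å (0.08).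

How high is the climb? The calculation gives a 47.3 kcal/mol barrier in electronic energy above the minimum at the reactant end of the path at B3LYP-D3(BJ)/def2-SVP in the gas phase. A second treatment on the same geometry yields a 52.5 kcal/mol barrier in electronic energy above the minimum at the reactant end of the path at ωB97M-V/def2-TZVP//B3LYP-D3(BJ)/def2-SVP in the gas phase. Regarding the height, the blind forecast of 36.0 kcal/mol for the barrier in electronic energy above the minimum at the reactant end of the path at B3LYP-D3(BJ)/def2-SVP in the gas phase lies 11.3 kcal/mol under the calculated value.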